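`O[N:2]=[CH2:7].C[N:1](C)[CH2:5]C`

We start with what sits where on the board. One partner has a nitrogen, N2, that carries a hydroxyl group and is double-bonded to a bare methylene carbon, C7. The other has a nitrogen, N1, that carries two methyl groups and an ethyl group, and the methylene carbon of that ethyl group is C5. Written out with labels, the step we want to think through is `O[N:2]=[CH2:7].C[N:1](C)[CH2:5]C>>C[N:1](C)[CH2:7][N:2](O)[CH2:5]C`.

We read the changes straight off that drawing. Two bonds form and one breaks: N1-C7 forms, C5-N2 forms, C5-N1 breaks, and C7-N2 drops to a single bond. The reacting atoms make a ring of four atoms at the transition state.

What would we have guessed from this alone? The forecaster reasoned that N1 would attack C7 and that C5 would then move over to N2. It thought the move of C5 between the two nitrogens would be the hard part. It expected a path in two stages: addition, then alkyl shift. The transition state should belong to the shift and should lie late. The forecaster expected the two bonds at C5 to change together. The forecaster reasoned that a four-centre transfer with charge building up would be costly.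

Now we walk the path, and first we fix our terms. Unless something else is named, an energy here is an electronic energy at B3LYP-D3(BJ)/def2-SVP in the gas phase, and a barrier is counted from the complex of the two partners, and the bond orders are of Wiberg's kind, in the IAO basis.

Where does the transition state lie? The transition state lies at 66% of the stretch of the path in which the bonds change. We look at N1, C5 and N2 there: at 66% of the stretch of the path in which the bonds change the electronic energy at B3LYP-D3(BJ)/def2-SVP in the gas phase is 69.2 kcal/mol above the complex of the two partners, with N1-C7 at 1.50 Å (bond order 0.88), C5-N2 at 2.33 Å (0.38), C5-N1 at 2.09 Å (0.43). The blind forecast that the transition state would be late holds: the three forming and breaking bonds have made 62% of their change in bond order at the transition state, on average: by that measure (under 40% early, over 60% late) it is late; where it lies on the way, in per cent of the stretch, is another measure.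

How high is this climb? The calculation gives a barrier in electronic energy above the complex of the two partners at ωB97M-V/def2-TZVP//B3LYP-D3(BJ)/def2-SVP in the gas phase that comes to 73.5 kcal/mol. Beside it stands a barrier in electronic energy above the complex of the two partners at B3LYP-D3(BJ)/def2-SVP in the gas phase that comes to 69.2 kcal/mol. The blind forecast of 42.0 kcal/mol for the barrier in electronic energy above the complex of the two partners at B3LYP-D3(BJ)/def2-SVP in the gas phase lies 27.2 kcal/mol under the calculated value.

Do the bonds change together or one after the other? Along the path C5-N2 lags behind N1-C7, and along the path N1-C7 changes before C5-N1. The blind forecast that the two bonds would change together along the path has the numbers leaning against it: the bond orders at the transition state put the breaking of C5-N1 ahead of the forming of C5-N2, though not by enough on every measure for a firm call. For the course as a whole, the forecast that the path would run in two stages does not hold: along the path the bonds change in one stage.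

We go on down the path and check the same three bonds once more: at 98% of the stretch of the path in which the bonds change the electronic energy at B3LYP-D3(BJ)/def2-SVP in the gas phase is 36.4 kcal/mol above the complex of the two partners, with N1-C7 at 1.43 Å (bond order 1.02), C5-N2 at 1.90 Å (0.84), C5-N1 at 2.43 Å (0.04). At 98% of that stretch the path is not yet at its end: the energy there lies 44.7 kcal/mol above the minimum at the product end of the path. The whole step comes out with a reaction energy in electronic energy between the minima at the two ends of the path at B3LYP-D3(BJ)/def2-SVP in the gas phase that comes to -8.3 kcal/mol.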